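Which bonds change between the named atoms when this alkene meets this peracid, and what barrier does the step have?

In `CC(=O)O[CH:6]=[C:2](C)C.C[C:4](=[O:8])[O:10][OH:1]>>CC(=O)O[C@@H:6]1[C:2](C)(C)[O:1]1.C[C:4]([OH:8])=[O:10]`, the alkene carbon C6 carries one hydrogen and the oxygen of an acetoxy group, and the alkene carbon C2 carries two methyl groups. The alkene `CC(=O)O[CH:6]=[C:2](C)C` has its C6-C2 double bond between these two ends, and the carbonyl group of its acetoxy group has no bond that changes. The peracid `C[C:4](=[O:8])[O:10][OH:1]` has a methyl group on C4, and C4 carries a double bond to O8 and a single bond to O10. O10 is joined to O1, and O1 carries H1, so a chain runs from C4 through O10 and O1 to H1.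

The step drawn here, read from left to right, is an epoxidation of an alkene by a peracid (the Prilezhaev reaction).

The oxygen that passes to the alkene is O1, the end oxygen of the peroxide unit. Three bonds form and two break. C6-O1 and C2-O1 are the new bonds at that oxygen, and C6-C2 drops to a single bond. O1-O10 breaks, which parts O1 from the peracid, and O1-H1 breaks as well. H1 passes to the carbonyl oxygen O8, where H1-O8 forms. C4-O8 drops to a single bond and O10-C4 rises to a double bond, so the two oxygens on C4 exchange their roles in acetic acid `CC(=O)O`. New in `CC(=O)O[C@H:6]1[O:1][C:2]1(C)C` is a three-membered ring of C6, C2 and O1. In it C6 bears its hydrogen and the acetoxy oxygen, with a defined configuration as drawn, and C2 bears its two methyl groups.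

Both barriers are electronic energies in the gas phase, counted from the separated molecules, on geometries from B3LYP-D3(BJ)/def2-SVP. +11.1 kcal/mol: by so much this step's barrier moves from B3LYP-D3(BJ)/def2-SVP, 9.2 kcal/mol, to ωB97M-V/def2-TZVP, 20.3 kcal/mol. Of its class 149 steps are computed alike: for them that move has a median of +12.4 kcal/mol, and eight of ten lie between +10.9 kcal/mol and +13.4 kcal/mol: this step lies inside that span. What to allow for on a next step of this class computed alike: 1.5 kcal/mol around the barrier at B3LYP-D3(BJ)/def2-SVP with the class's median added, as in eight of ten or more of these steps. For this step too the sum came within the allowance: 21.6 kcal/mol, 1.3 kcal/mol from its barrier at ωB97M-V/def2-TZVP.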